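In the step `COC(=O)[N-:2]/[N+:9](C)=[N:5]/C.C[Se][CH:7]=[CH2:8]>>COC(=O)[N:2]1[N:9](C)[N:5](C)[C@@H:7]([Se]C)[CH2:8]1`, which bonds have to be made and broken, what sits at the reacting atoms, and what does the barrier of this step tell about a next step of its class? The step drawn here, read from left to right, is a 1,3-dipolar cycloaddition of an azimine to an alkene.

Two bonds have to be made, N5-C7 and N2-C8. No bond is broken outright: N5-N9 drops to a single bond, and C7-C8 drops to a single bond. The azimine `C/[N:5]=[N+:9](\C)[N-:2]C(=O)OC` is an open chain of three nitrogens with N9 in the middle. N2, at one end of the chain, carries the formal negative charge and a methoxycarbonyl group. N9 carries the formal positive charge and a methyl group. N5, at the other end, carries a methyl group and is joined to N9 by the double bond, which is drawn with N2 and the methyl group of N5 on opposite sides. The alkene `[CH2:8]=[CH:7][Se]C` is methyl vinyl selenide. C7 carries one hydrogen and a methyl group attached through selenium, and C8 is the methylene end with two hydrogens. The pairing as drawn joins the methyl-bearing nitrogen N5 to the selenium-bearing carbon C7, and the nitrogen N2 with its methoxycarbonyl group to the methylene carbon C8. The transition state of this step is endo in shape. The product `COC(=O)[N:2]1[CH2:8][C@H:7]([Se]C)[N:5](C)[N:9]1C` has a new five-membered ring of three nitrogens in a row and two carbons, and it has no formal charges. C7 is now a stereocentre, bearing hydrogen, selenium, N5 and C8.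

On geometries from B3LYP-D3(BJ)/def2-SVP throughout: electronic energies in the gas phase, with barriers from the separated molecules. 5.3 kcal/mol at B3LYP-D3(BJ)/def2-SVP, 11.3 kcal/mol at B3LYP-D3(BJ)/def2-TZVP: this step's barrier moves by +6.0 kcal/mol between the two. Among the 154 steps of its class computed alike the median move is +6.4 kcal/mol; between +4.5 kcal/mol and +7.8 kcal/mol lie eight of ten: this step lies inside that span. In eight of ten or more of these steps the class's median, added to the barrier at B3LYP-D3(BJ)/def2-SVP, gave the barrier at B3LYP-D3(BJ)/def2-TZVP to within 1.9 kcal/mol: on a next step of the class computed alike allow for that much. For this step the sum is 11.7 kcal/mol and the barrier at B3LYP-D3(BJ)/def2-TZVP 11.3 kcal/mol: 0.4 kcal/mol apart, within the allowance.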